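Student: How high is the barrier of this step, and what does its transition state look like?

Tutor: Let us begin with what the forecaster could see and what it could not. It had the drawn structures, the two bonds that change, the level and the medium, and it had no number from the calculation. The step it looked at is this one: `O=[C:11]1[O:4][C@H:8]2[CH:9]=[CH:7][C@:5]1(Cl)[CH:3]=[C:2]2c1ccco1>>O=[C:11]=[O:4].Cl[c:5]1[cH:7][cH:9][cH:8][c:2](-c2ccco2)[cH:3]1`. As drawn, from left to right, this step is a retro-Diels-Alder loss of carbon dioxide from the bicyclic adduct of a 2-pyrone and an alkyne.

Take the structures slowly. The reactant holds a ring of six carbons, spanned by an ester bridge. That bridge runs from C5 through the carbonyl carbon C11 and the oxygen O4 to C8. C5 carries the chlorine, C2 carries the furyl group, and the two double bonds of the ring are C7-C9 and C3-C2. Two bonds break, C5-C11 and C8-O4. In the same step O4-C11 rises to a double bond, and the bridge leaves as carbon dioxide. The six carbons stay behind as the ring of the second product, with the chlorine and the furyl group still on C5 and C2.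

The forecaster reasoned that this step should be strongly exothermic, because a bicyclic frame would give way to a far more stable ring and a very stable small molecule. From that the forecaster concluded that the transition state should be early, with both breaking bonds only moderately stretched. The forecaster judged C8-O4 the weaker of the two. It expected help for that cleavage from the carbonyl character growing on C11. It expected C5-C11 to be the stiffer bond, and it expected C8-O4 to be the longer one at the saddle point. The forecaster thought that the chlorine on C5 and the furyl group on C2 should lower the barrier a little by adding conjugation to the emerging ring. Finally the forecaster guessed one figure for the barrier and one length for each breaking bond.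

Now to the calculation, beginning with the geometry. For the carbon-carbon bond, the calculation places C5-C11 at 1.57 Å at the reactant end of the path and C5-C11 at 1.84 Å at the transition state. The forecast of 2.05 Å for C5-C11 came out 0.21 Å too long. For the carbon-oxygen bond, the optimised structures have C8-O4 at 1.46 Å at the reactant end of the path and C8-O4 at 1.86 Å at the transition state. The forecast of 2.25 Å for C8-O4 came out 0.39 Å too long.

This saddle point has a single imaginary frequency of 655i cm-1, and the path has a single stage. Turning to the motion itself, of the stretching of the two breaking bonds in the imaginary mode, C5-C11 makes up 52%.

Next come the energies. Energies are given in electronic energy at PBE0-D3(BJ)/def2-SVP//B3LYP-D3(BJ)/def2-SVP in the gas phase, unless something else is named, and a barrier is counted from the reactant at its lowest located minimum. The calculation gives a reaction energy in electronic energy between the separate, relaxed molecules of the two sides at PBE0-D3(BJ)/def2-SVP//B3LYP-D3(BJ)/def2-SVP in the gas phase that comes to -44.4 kcal/mol. On the way there the reactant faces an 18.7 kcal/mol barrier in electronic energy above the reactant at its lowest located minimum at PBE0-D3(BJ)/def2-SVP//B3LYP-D3(BJ)/def2-SVP in the gas phase. The blind forecast of 23.0 kcal/mol for the barrier in electronic energy above the reactant at its lowest located minimum at PBE0-D3(BJ)/def2-SVP//B3LYP-D3(BJ)/def2-SVP in the gas phase came out 4.3 kcal/mol too high.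

What remains is the look of the transition state, and for that we need bond orders. The bond orders are of Wiberg's kind, in the IAO basis and the charges are IAO charges, at B3LYP-D3(BJ)/def2-SVP. The bond order of C5-C11 at the transition state, 0.56, is larger than that of C8-O4, 0.48. Around the ring appear C5-C7 with a bond order of 1.10 at the transition state, C5-C3 with a bond order of 1.11 and C9-C8 with a bond order of 1.16. Beside them stands C8-C2 with a bond order of 1.11. The ring bonds drawn double appear as C7-C9 with a bond order of 1.71 and C3-C2 with a bond order of 1.61. In the bridge we find O4-C11 with a bond order of 1.41. The bridge oxygen shows a charge of -0.33 e on O4 at the reactant end of the path and a charge of -0.38 e on O4 at the transition state.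

How far have the breaking bonds come? C5-C11 has covered 35% of the way to its product bond order, and C8-O4 has covered 46% of the way to its product bond order. On average the two breaking bonds stand at 41% of their change in bond order, with a synchronicity of 0.87 at the transition state. The blind forecast that the transition state would be early does not hold: the transition state is central.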